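`C[N:1]([SiH3:8])[C:6](c1cccnc1)=[O:3]`

Start with what sits on the reacting atoms. N1 carries a methyl group, the silyl group with Si8 and the carbonyl carbon C6. C6 carries a pyridine ring and the oxygen O3, and O3 has no other partner. Here is the step as drawn: `C[N:1]([SiH3:8])[C:6](c1cccnc1)=[O:3]>>C/[N:1]=[C:6](\c1cccnc1)[O:3][SiH3:8]`.

As drawn, from left to right, this step is a 1,3-shift of a silyl group from nitrogen to oxygen.

Which bonds change? Si8-O3 forms and Si8-N1 breaks. N1-C6 rises to a double bond and C6-O3 drops to a single bond.

What would you expect from the structures alone? The forecaster pictured silicon bound to nitrogen and oxygen at once. Silicon should prefer oxygen over nitrogen, and that preference was expected to pull the step downhill. The lost amide delocalisation should offset part of that gain. The forecaster concluded that the step would release energy overall.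

And the climb? The forecaster reasoned that the ability of silicon to bridge would lower the barrier. It argued that breaking the silicon-nitrogen bond ahead of the new bond would cost energy, and that disrupting the amide conjugation would add to it.

Now turn to the calculation, and first fix what its figures mean. Unless something else is named, an energy here is an electronic energy at ωB97M-V/def2-TZVP on geometries from B3LYP-D3(BJ)/def2-SVP in the gas phase, and a barrier is counted from the reactant at its lowest located minimum. How high is the climb, then? The calculation finds a barrier of 10.3 kcal/mol in electronic energy above the reactant at its lowest located minimum at ωB97M-V/def2-TZVP//B3LYP-D3(BJ)/def2-SVP in the gas phase. As for the height of this saddle point, the blind forecast of 26.0 kcal/mol for the barrier in electronic energy above the reactant at its lowest located minimum at ωB97M-V/def2-TZVP//B3LYP-D3(BJ)/def2-SVP in the gas phase was 15.7 kcal/mol too high.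

Keep the geometries and change only the method: what happens to the barrier? On the geometries optimised at B3LYP-D3(BJ)/def2-SVP, the saddle point's and those of the minima on both sides, the barrier in electronic energy above the reactant at its lowest located minimum in the gas phase comes to 12.0 kcal/mol at B3LYP-D3(BJ)/def2-SVP, 10.6 kcal/mol at PBE0-D3(BJ)/def2-SVP, 9.6 kcal/mol at PBE0-D3(BJ)/def2-TZVP and 10.3 kcal/mol at ωB97M-V/def2-TZVP.

How far does it move from the geometry's own level? Set against B3LYP-D3(BJ)/def2-SVP, PBE0-D3(BJ)/def2-SVP//B3LYP-D3(BJ)/def2-SVP lowers the barrier, counted from the reactant at its lowest located minimum, by 1.4 kcal/mol, both in electronic energy in the gas phase. Beside that, set against B3LYP-D3(BJ)/def2-SVP, PBE0-D3(BJ)/def2-TZVP//B3LYP-D3(BJ)/def2-SVP lowers the barrier, counted from the reactant at its lowest located minimum, by 2.4 kcal/mol, both in electronic energy in the gas phase.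

Where does the step lead? The path shows a reaction energy in electronic energy between the minima at the two ends of the path at ωB97M-V/def2-TZVP//B3LYP-D3(BJ)/def2-SVP in the gas phase that comes to 3.2 kcal/mol. The geometry's level has a reaction energy in electronic energy between the minima at the two ends of the path at B3LYP-D3(BJ)/def2-SVP in the gas phase that comes to 4.7 kcal/mol. You also get a reaction energy in electronic energy between the separate, relaxed molecules of the two sides at ωB97M-V/def2-TZVP//B3LYP-D3(BJ)/def2-SVP in the gas phase that comes to 3.1 kcal/mol. The blind forecast of -5.0 kcal/mol for the reaction energy in electronic energy between the separate, relaxed molecules of the two sides at ωB97M-V/def2-TZVP//B3LYP-D3(BJ)/def2-SVP in the gas phase was 8.1 kcal/mol too low.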